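In `CC(=O)O[C:4]([CH:6]=[CH2:2])=[CH2:9]` the acetoxy oxygen is bonded to C4, an inner carbon of the four-carbon chain that runs from C2 through C6 and C4 to C9. In `O=C[CH:5]=[CH2:3]` the aldehyde group is bonded to C5, which is joined to the methylene end C3. The product `CC(=O)O[C:4]1=[CH:6][CH2:2][C@H:5](C=O)[CH2:3][CH2:9]1` contains a six-membered ring. Two bonds form, C2-C5 and C9-C3. C2-C6, C4-C9 and C5-C3 each drop to a single bond, while C6-C4 rises to a double bond.

The forecaster reasoned that the ester oxygen on C4 feeds electron density into the four-carbon partner, while the aldehyde was thought to pull density out of the two-carbon partner. This pairing should bring the barrier below that of the unsubstituted parent cycloaddition. For the reaction energy, the forecaster argued that the trade of two pi bonds for two sigma bonds would decide the value, and that the substituents would change it only mildly.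

For the energies a convention is needed: barriers are counted from the separated molecules; unless something else is named they are given in electronic energy, in the gas phase, at ωB97M-V/def2-TZVP//B3LYP-D3(BJ)/def2-SVP. The saddle point, an endo ring of six reacting atoms, has a barrier in electronic energy above the separated molecules at ωB97M-V/def2-TZVP//B3LYP-D3(BJ)/def2-SVP in the gas phase that comes to 15.1 kcal/mol. On this height, the blind forecast of 17.5 kcal/mol for the barrier in electronic energy above the separated molecules at ωB97M-V/def2-TZVP//B3LYP-D3(BJ)/def2-SVP in the gas phase was 2.4 kcal/mol too high. Across the whole step the calculation finds a reaction energy of -48.0 kcal/mol in electronic energy between the separate, relaxed molecules of the two sides at ωB97M-V/def2-TZVP//B3LYP-D3(BJ)/def2-SVP in the gas phase. The blind forecast of -40.0 kcal/mol for the reaction energy in electronic energy between the separate, relaxed molecules of the two sides at ωB97M-V/def2-TZVP//B3LYP-D3(BJ)/def2-SVP in the gas phase was 8.0 kcal/mol too high.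

The same saddle point carries other numbers once the kind of energy changes. With zero-point energy included, it has a barrier in electronic energy with zero-point energy above the separated molecules at ωB97M-V/def2-TZVP//B3LYP-D3(BJ)/def2-SVP in the gas phase that comes to 17.1 kcal/mol. The enthalpy of activation is the enthalpy of the transition state minus that of the starting point, thermal energy of motion included. Here it appears as a barrier in enthalpy above the separated molecules at ωB97M-V/def2-TZVP//B3LYP-D3(BJ)/def2-SVP in the gas phase that comes to 16.1 kcal/mol. The free-energy count yields a barrier in free energy (harmonic, 1 atm) above the separated molecules at ωB97M-V/def2-TZVP//B3LYP-D3(BJ)/def2-SVP in the gas phase that comes to 30.9 kcal/mol. Treating the low modes differently leaves a barrier in free energy (low modes after Grimme, 1 atm) above the separated molecules at ωB97M-V/def2-TZVP//B3LYP-D3(BJ)/def2-SVP in the gas phase that comes to 31.0 kcal/mol. A change of standard state leads to a barrier in free energy (harmonic, 1 M) above the separated molecules at ωB97M-V/def2-TZVP//B3LYP-D3(BJ)/def2-SVP in the gas phase that comes to 29.0 kcal/mol.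

From where is the climb counted? With the other starting point the computed climb is a barrier in electronic energy above the complex of the two partners at ωB97M-V/def2-TZVP//B3LYP-D3(BJ)/def2-SVP in the gas phase that comes to 17.8 kcal/mol.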